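Which bonds change in this step, how far and which way is its barrier corrected, and what margin does a further step of its class call for? Drawn, the step is `N[NH:9][NH:6][CH2:5][CH2:7]O>>N/[N:9]=[NH+:6]/[CH2-:5].O[CH3:7]`: an amino group sits on N9, and a hydroxyl group sits on C7. A class here gathers steps in which the same bonds change; in this step a carbon-hydrogen bond forms, a carbon-carbon bond breaks, a hydrogen-nitrogen bond breaks and a nitrogen-nitrogen single bond becomes a double bond; its fellow members are steps that start from one molecule, from a public data set, recomputed here. The class takes in which changing bonds share an atom and leaves out all else in a structure; in size the members go up to 10 non-hydrogen atoms. The reactant `N[NH:9][NH:6][CH2:5][CH2:7]O` is an open chain of six non-hydrogen atoms: three nitrogens in a row, two methylene carbons and a terminal oxygen. N9 is the middle nitrogen, and it bears H9 beside the amino group. N6 carries one hydrogen of its own and links the nitrogen chain to C5, and C5 is bonded to C7. At the saddle point H9, N9, N6, C5 and C7 form a ring of five atoms. The C7-C5 bond breaks and the chain divides into two molecules. The N9-H9 bond breaks and the C7-H9 bond forms in the same step. The N9-N6 bond rises to a double bond. One product is `[CH2-:5]/[NH+:6]=[N:9]/N`: N9 now bears no hydrogen, N6 bears a positive formal charge, and C5, a methylene end, bears a negative one. The other product is methanol, `[CH3:7]O`, in which C7 bears the former H9 as its third hydrogen. One level throughout, B3LYP-D3(BJ)/def2-SVP, gas phase, geometries and harmonic frequencies included; in this class one molecule passes through the saddle point; each barrier is taken from the minimum at the reactant end of the path. The energy that vibrations keep at absolute zero, the zero-point energy, differs between starting point and saddle point: that difference is added to the electronic barrier. This step's barrier goes from 63.6 kcal/mol in electronic energy to 58.9 kcal/mol with zero-point energy: by -4.7 kcal/mol. 51 steps counted for the class: a median correction of -5.3 kcal/mol, four in five between -6.0 kcal/mol and -4.7 kcal/mol; this step's correction lies at the upper end of that range. The rule to carry over: electronic barrier less 5.3 kcal/mol gives the barrier with zero-point energy, within 0.7 kcal/mol for at least four in five counted steps. Here: 63.6 kcal/mol less 5.3 kcal/mol leaves 58.3 kcal/mol, against 58.9 kcal/mol computed: 0.6 kcal/mol apart, inside the margin.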